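Look at the two reactants as drawn before you think about any energy. The methyl member is `C[O:9][CH:1]=[C:7]=[C:2](C)C`, the hydrogen member is `C[C:2](C)=[C:7]=[CH:1][OH:9]`. In both, O9 sits on C1, C1 is tied through C7 to C2, and C2 bears two methyl groups. What has to happen? Set reactant and product side by side for the methyl member: `C[O:9][CH:1]=[C:7]=[C:2](C)C>>C[O:9][C:2](C)(C)[C:7]#[CH:1]`. C1-O9 breaks and C2-O9 forms, C2-C7 drops from a double to a single bond, and the product shows a triple bond between C7 and C1. At the saddle point the reacting atoms C1, C7, C2 and O9 form a ring of four atoms.

Where is the one change? It is the group on O9: a methyl group in one member, a hydrogen in the other. O9 is the atom that gives up one bond and takes up another, so the change sits directly on a reacting atom.

What would you guess from the structures alone? The forecaster reasoned that O9 would be short of electron density at the saddle point. It thought a methyl group would push density toward O9 and ease that state, whereas a hydrogen would offer nothing of the kind. The forecaster judged that the methyl group on O9 would also pay something for sitting near the two methyl groups on C2, but it expected this cost to be the weaker effect. The forecaster concluded that the methyl member would have the lower barrier, and that the margin would be small because both saddle points should be ruled by the same four-atom ring.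

Now you need energies, and a convention for them: what follows is electronic energy at B3LYP-D3/TZVP in the gas phase wherever nothing else is named, with each barrier counted from the reactant as the data set optimised it on its own. The energies are the RGD1 data set's own, at B3LYP-D3/TZVP; the set assigned each saddle point to its reaction with a trained classifier and reports no path followed from any of them at a DFT level; bond orders and charges are ours, at B3LYP-D3(BJ)/def2-SVP on the data set's geometries. On which member lies where: the blind forecast that the methyl member would have the lower barrier does not hold: the barrier in electronic energy at B3LYP-D3/TZVP in the gas phase (above the reactant as the data set optimised it on its own) for the methyl member, 69.2 kcal/mol, is higher than that for the hydrogen member, 67.1 kcal/mol. As for the size of the gap, the blind forecast of 2.0 kcal/mol for the gap by which the methyl member would lie below the other, both barriers taken in electronic energy at B3LYP-D3/TZVP in the gas phase (above the reactant as the data set optimised it on its own), came out 4.1 kcal/mol too large. Going from one member to the other, the barrier in electronic energy at B3LYP-D3/TZVP in the gas phase (above the reactant as the data set optimised it on its own) of the methyl member lies 2.1 kcal/mol above that of the hydrogen member.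

How does each saddle point look? A word on the measure: the bond orders are of Wiberg's kind, in the IAO basis, at B3LYP-D3(BJ)/def2-SVP on the data set's geometries. The group stands on O9. Ask about the new bond to O9: the share of its change in bond order that C2-O9 has made at the transition state of the hydrogen member, 57%, and that at the transition state of the methyl member, 58%, are about the same. And the bond that O9 gives up? There the share of its change in bond order that O9-C1 has made at the transition state of the hydrogen member, 50%, and the share of its change in bond order that C1-O9 has made at the transition state of the methyl member, 52%, are about the same. For the two bonds averaged, the mean share of their change in bond order that the two forming and breaking bonds have made at the transition state of the hydrogen member, 54%, and that at the transition state of the methyl member, 55%, are about the same. How evenly do the bonds change? The calculation finds that the synchronicity at the transition state of the hydrogen member, 0.94, and that at the transition state of the methyl member, 0.94, are about the same. On position, the transition state is central in both members. What remains is the product side of each step: the reaction energy in electronic energy at B3LYP-D3/TZVP in the gas phase (between the molecules of the two sides, each as the data set optimised it on its own) for the hydrogen member, 5.4 kcal/mol, is lower than that for the methyl member, 7.7 kcal/mol.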